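In `CC(=O)O[C:8]1=[CH:7][C:9](=O)[C@H:3]1Cl>>CC(=O)O/[C:8]([CH:7]=[C:9]=O)=[CH:3]/Cl`, an acetoxy group sits on the alkene carbon C8 and a chlorine atom on the neighbouring saturated carbon C3. The step drawn here, read from left to right, is an electrocyclic ring opening of a cyclobutenone to a vinylketene. The reactant is a four-membered ring of the carbons C8, C7, C9 and C3, with a carbon-carbon double bond between C8 and C7 and a ketone carbonyl at C9. C3 is a stereocentre that carries one hydrogen besides the chlorine and is bonded to C8 and C9. C7 carries one hydrogen. The bond C9-C3 breaks, which opens the ring. C9-C7 rises to a double bond, C8-C3 rises to a double bond, and C7-C8 drops to a single bond. The product is an open chain in which C9 is the central carbon of the ketene, doubly bonded to its oxygen and to C7. The drawing places the chlorine and the acetoxy oxygen on opposite sides of the C8-C3 double bond. As its zero a barrier has the reactant at its lowest located minimum; the barriers told here are electronic energies, all at B3LYP-D3(BJ)/def2-SVP; the geometries are those optimised in the gas phase, and a solvent model enters by single-point energies on them. This step's barrier stands at 29.7 kcal/mol in the gas phase and at 31.9 kcal/mol in a conductor-like polarizable continuum model of acetonitrile, a shift of +2.2 kcal/mol with the change of medium. Across the 919 steps counted in this class, a median shift of +1.4 kcal/mol is found, and a span of +0.4 kcal/mol to +2.1 kcal/mol for eight of ten; this step is one of the counted; it lies above that span. If a further step of this class is in question, to get the barrier in the conductor-like model of acetonitrile, add 1.4 kcal/mol to the one in the gas phase, the margin being 1.0 kcal/mol (so far does the span reach from its median); that margin is on the change of medium alone; the margin of this class is larger than half of its median shift (1.0 kcal/mol against 1.4 kcal/mol): in eight of ten counted steps the barrier shifts the same way, by +0.4 kcal/mol at one end and +2.1 kcal/mol at the other. Worked through for this step, 29.7 kcal/mol plus 1.4 kcal/mol equals 31.1 kcal/mol; in the conductor-like model of acetonitrile the calculation finds 31.9 kcal/mol; the gap, 0.8 kcal/mol, lies inside the margin; with nothing added the gap would be 2.2 kcal/mol; the margin goes by the span's longer side, so a step past the end that lies nearer the median may still be inside it.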